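`[CH2:1]=[N+:5]=[N-:6].N#CC[C:8]#[CH:4]>>N#CC[C:8]1=[CH:4][N:6]=[N:5][CH2:1]1`

`c1ccc([CH:1]=[N+:5]=[N-:6])cc1.N#CC[C:8]#[CH:4]>>N#CC[C:8]1=[CH:4][N:6]=[N:5][C@H:1]1c1ccccc1`

Read from left to right, both reactions drawn here are of one class: each is a 1,3-dipolar cycloaddition of a diazo compound to an alkyne.

The single change between the two structures lies on C1: in the hydrogen member this carbon of diazomethane bears two hydrogen atoms, and in the phenyl member, phenyldiazomethane, one of them is replaced by a phenyl group. The chain C1, N5, N6 is the diazo unit in each, with a formal positive charge on N5 and a formal negative charge on N6. The partner is the same in both reactions: a terminal alkyne, C8 triple-bonded to C4, with C4 bearing a hydrogen atom and C8 bearing a methylene group that carries a cyano group. Two bonds form, C1-C8 and N6-C4, and none breaks. C1-N5 drops to a single bond, and C8-C4 becomes a double bond. The phenyl group stands directly on C1, one end of the new C1-C8 bond. Each product is a five-membered ring of C1, N5, N6, C4 and C8, with double bonds at N5-N6 and C8-C4 and the cyanomethyl side chain on C8. C1 is the saturated ring carbon: a methylene in the hydrogen member's product, and a stereocentre bearing one hydrogen atom and the phenyl group in the phenyl member's product.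

The numbers compared are electronic energies at B3LYP-D3(BJ)/def2-SVP; both media are asked on one set of geometries, optimised in the gas phase; two barriers that lie 1.0 kcal/mol or less apart count as too close to call; the two barriers have one kind of zero: the separated molecules. The hydrogen member's barrier stands at 11.5 kcal/mol and the phenyl member's at 9.0 kcal/mol in the gas phase: the two lie 2.5 kcal/mol apart, and the phenyl member has the lower barrier. In a conductor-like polarizable continuum model of acetonitrile one finds a barrier of 13.7 kcal/mol for the hydrogen member and of 12.4 kcal/mol for the phenyl member: the two lie 1.3 kcal/mol apart, and the phenyl member has the lower barrier. Going from the gas phase to the conductor-like model of acetonitrile, the barrier of the hydrogen member moves by +2.2 kcal/mol, that of the phenyl member by +3.4 kcal/mol; with its sign, as the phenyl member's barrier less the hydrogen member's, the gap reads -2.5 kcal/mol and then -1.3 kcal/mol: a move of 1.2 kcal/mol. For the 326 pairs counted in this class, which 312 reactions make up, a gap moves by 0.6 kcal/mol in the median where a barrier moves by 1.5 kcal/mol (sizes alone), and by 1.4 kcal/mol or less in eight pairs of ten; counted over the 225 pairs whose gap is called in the gas phase: the same order in the conductor-like model of acetonitrile in 203, the other order in 1, too close to call in 21; this pair is among those counted. When a further pair of the class is taken up, the gap in the gas phase stands for the gap in the conductor-like model of acetonitrile, give or take 1.4 kcal/mol in eight cases of ten; a barrier by itself moves by 1.5 kcal/mol in the median, at least twice as far as a gap (0.6 kcal/mol); these numbers are on the change of medium alone, not on how true the continuum model is. For this pair the gap's move is 1.2 kcal/mol: within the 1.4 kcal/mol of eight in ten; the order of the two holds, with the phenyl member the lower in the gas phase as in the conductor-like model of acetonitrile.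

How often such an estimate holds was counted on some computed cases of the class; for further cases it may hold less often.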